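`C[C:2]1=[C:9](C)[N:1](c2ccccc2)[C:7](=[O:5])[C:3]1=O`

Three groups and two carbonyl functions can be read off the reactant at once. It is a five-membered ring. The ring nitrogen N1 carries a phenyl group and is bonded to C7 and C9. C9 carries a methyl group and is joined by a double bond to C2, which carries the second methyl group. C2 is bonded to C3, and C3 to C7, so the ring holds two neighbouring carbonyl carbons. C7 carries O5 as its carbonyl oxygen, and C3 carries the other carbonyl oxygen. C7 therefore has N1, C3 and O5 as its neighbours and bears no carbon substituent of its own.

The step as drawn is `C[C:2]1=[C:9](C)[N:1](c2ccccc2)[C:7](=[O:5])[C:3]1=O>>C[C:2](/[C:9](C)=[N:1]/c1ccccc1)=[C:3]=O.[C-:7]#[O+:5]`. As drawn, from left to right, this step is a loss of carbon monoxide from a pyrrole-2,3-dione to an imidoylketene.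

Reading the two sides against each other, two bonds break: N1-C7 and C7-C3. These are the two ring bonds at C7, so the ring opens and C7 leaves with O5 as carbon monoxide. The phenyl group stays on N1, and the two methyl groups stay on C9 and C2. In the drawing, N1-C9 rises to a double bond, C3-C2 rises to a double bond, C7-O5 rises to a triple bond, and C2-C9 drops to a single bond. The open-chain product thus holds N1, C9, C2 and C3 in one chain, with C3 doubly bonded to C2 and to its oxygen.

What the structures leave open is how high the path climbs and where on it the transition state stands. Unless something else is named, an energy here is an electronic energy at B3LYP-D3(BJ)/def2-SVP in the gas phase, and a barrier is counted from the minimum at the reactant end of the path. The bond orders are of Wiberg's kind, in the IAO basis and the charges are IAO charges.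

C7 is the atom to watch, with its bonds to N1 and C3. At 1% of the stretch of the path in which the bonds change the electronic energy at B3LYP-D3(BJ)/def2-SVP in the gas phase is 7.5 kcal/mol above the minimum at the reactant end of the path, with N1-C7 at 1.44 Å (bond order 1.04), C7-C3 at 1.67 Å (0.81).

Where on the path does the transition state lie? The transition state comes at 60% of the stretch of the path in which the bonds change. The path has a single stage.

How far have the two breaking bonds changed at that point? The two breaking bonds have made 77% of their change in bond order at the transition state, on average: by that measure (under 40% early, over 60% late) it is late; where it lies on the way, in per cent of the stretch, is another measure.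

Turning again to C7 and its bonds to N1 and C3, at 60% of the stretch of the path in which the bonds change the electronic energy at B3LYP-D3(BJ)/def2-SVP in the gas phase is 45.4 kcal/mol above the minimum at the reactant end of the path, with N1-C7 at 2.16 Å (bond order 0.26), C7-C3 at 2.31 Å (0.21). At 60% of that stretch the path is not yet at its end: the energy there lies 9.4 kcal/mol above the minimum at the product end of the path. The step has a 36.0 kcal/mol reaction energy in electronic energy between the minima at the two ends of the path at B3LYP-D3(BJ)/def2-SVP in the gas phase.

How high is the barrier over this path? The calculation gives a 45.4 kcal/mol barrier in electronic energy above the minimum at the reactant end of the path at B3LYP-D3(BJ)/def2-SVP in the gas phase. Right beside it stands a 43.8 kcal/mol barrier in electronic energy above the minimum at the reactant end of the path at ωB97M-V/def2-TZVP//B3LYP-D3(BJ)/def2-SVP in the gas phase. With the geometries unchanged, a better level, ωB97M-V/def2-TZVP, gives this step a reaction energy of +27.9 kcal/mol.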